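`C/[C:3](=[CH:4]/[C:7](C(F)(F)F)=[O:6])[O:5][C:9](=O)c1ccc(C#N)cc1>>C[C:3](/[CH:4]=[C:7](/C(F)(F)F)[O:6][C:9](=O)c1ccc(C#N)cc1)=[O:5]`

`C/[C:3](=[CH:4]/[C:7](C(F)(F)F)=[O:6])[O:5][C:9](=O)c1ccccc1F>>C[C:3](/[CH:4]=[C:7](/C(F)(F)F)[O:6][C:9](=O)c1ccccc1F)=[O:5]`

The two reactions drawn here belong to one class: read from left to right, each is a 1,5-shift of an acyl group between the two oxygens of an enol ester of a 1,3-dicarbonyl compound.

The one change between the two structures is on the aromatic ring attached to C9: the 4-cyanophenyl member has a cyano group on the ring carbon opposite the one bonded to C9, and the 2-fluorophenyl member has a fluorine on the ring carbon right beside it. The rest of the two molecules is identical. Each starting molecule is an enol ester. C3 carries a methyl group and O5 and is double-bonded to C4, a carbon with one hydrogen. C4 is joined to C7, which carries a trifluoromethyl group and is double-bonded to O6. O5 is bonded to C9, the carbonyl carbon of the acyl group. In both members the O6-C9 bond forms and the O5-C9 bond breaks, so the acyl group passes from one oxygen to the other. In the same step C3-O5 rises to a double bond, C7-C4 rises to a double bond, O6-C7 drops to a single bond and C4-C3 drops to a single bond. C9 is the atom at which a bond forms and a bond breaks, and the ring sits directly on it; the cyano group and the fluorine stand on ring carbons outside the reacting atoms. Each product is again an enol ester: C3 is now a ketone carbon bearing the methyl group, and C7 carries the trifluoromethyl group and O6, which holds the acyl group with its unchanged ring.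

No structure is optimised anew in the solvent model: the geometries are the gas-phase ones; a gap is called only where it is larger than 1.0 kcal/mol; the numbers compared are electronic energies at B3LYP-D3(BJ)/def2-SVP; either member's barrier starts from the reactant at its lowest located minimum.

In the gas phase, the 4-cyanophenyl member has a barrier of 15.7 kcal/mol and the 2-fluorophenyl member one of 13.8 kcal/mol, a gap of 1.9 kcal/mol with the 2-fluorophenyl member as the lower.

The 4-cyanophenyl member comes to a barrier of 16.1 kcal/mol in a conductor-like polarizable continuum model of toluene, the 2-fluorophenyl member to one of 14.3 kcal/mol; the 2-fluorophenyl member's is the lower by 1.8 kcal/mol.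

The barriers move by +0.4 kcal/mol for the 4-cyanophenyl member and by +0.5 kcal/mol for the 2-fluorophenyl member between the gas phase and the conductor-like model of toluene; the gap, the 2-fluorophenyl member's barrier less the 4-cyanophenyl member's, goes from -1.9 kcal/mol to -1.8 kcal/mol: a move of 0.1 kcal/mol.

Over 311 counted pairs, made of 235 reactions of this class, the sizes of the moves have these medians: 0.3 kcal/mol for a barrier, 0.2 kcal/mol for a gap; for eight of ten gaps the move is 0.5 kcal/mol or less; the order that is called in the gas phase, in 175 pairs, stands in the conductor-like model of toluene in 158, is turned round in none and is too close to call in 17; this pair is one of those counted.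

Where a further pair of the class comes in, the estimate of the gap in the conductor-like model of toluene is the gap in the gas phase, to within 0.5 kcal/mol in eight cases of ten; the barriers themselves move somewhat further: 0.3 kcal/mol in the median against 0.2 kcal/mol, less than twice as far; none of these numbers says how accurate the continuum model is.

Here the gap moves by 0.1 kcal/mol, which is within the allowance of 0.5 kcal/mol; the pair's order holds: the 2-fluorophenyl member has the lower barrier in the gas phase and in the conductor-like model of toluene.

How often such an estimate holds was counted on some computed cases of the class; for further cases it may hold less often.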